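Let us begin with the groups on and next to the reacting atoms, and here they are as drawn: `C1CO[B:4]([CH2:2][CH:8]=[CH2:5])O1.C1COC([CH:3]=[O:1])O1>>C1COC([C@@H:3]([CH2:5][CH:8]=[CH2:2])[O:1][B:4]2OCCO2)O1`. The step drawn here, read from left to right, is an allylboration of an aldehyde.

On the left you have two molecules. The first, `[CH2:5]=[CH:8][CH2:2][B:4]1OCCO1`, is the boron partner. Its B4 carries two oxygens, and these belong to a five-membered ring closed by two methylene carbons. The third group on B4 is the allyl group: the methylene carbon C2, then C8 with its one hydrogen, then the terminal methylene carbon C5, with a double bond between C8 and C5. The second molecule, `[O:1]=[CH:3]C1OCCO1`, is the aldehyde. What does C3 bear? It bears O1 through a double bond, one hydrogen and a ring carbon. That ring carbon, right next to C3, bears a hydrogen and two oxygens of a second five-membered ring, again closed by two methylene carbons.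

Now, which bonds have to change? Hold the left side against the product, `[CH2:2]=[CH:8][CH2:5][C@@H:3]([O:1][B:4]1OCCO1)C1OCCO1`. C5-C3 forms between two carbons, B4-O1 forms between boron and oxygen, and C2-B4 breaks. Three further bonds change their order. O1-C3 drops to a single bond, C5-C8 drops to a single bond, and C8-C2 rises to a double bond. Look at what that does to the allyl group. It was joined to boron through C2, and it now hangs on C3 through C5, its other end. The double bond has moved with it, and C2 is now the terminal methylene carbon.

And where does boron stand in the product? B4 still has its ring with both ring oxygens, and its third bond now goes to O1. What does C3 carry at the end? It carries O1, its hydrogen, the new chain through C5 and the ring carbon: four different groups, with the configuration as drawn. The ring with the two oxygens next to C3 comes through the step untouched.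

At the saddle point the reacting atoms C5, C3, O1, B4, C2 and C8 form a ring of six atoms, in a boat shape.

Counted from the complex of the two partners, the energies are electronic, at B3LYP-D3(BJ)/def2-SVP in the gas phase; how far a bond has come is measured by the share made of its change in Wiberg bond order from end to end of the path. The step has a barrier of 11.6 kcal/mol and a reaction energy of -38.2 kcal/mol. At the saddle point C5-C3 measures 2.29 Å (bond order 0.28), B4-O1 measures 1.56 Å (bond order 0.67) and C2-B4 measures 1.72 Å (bond order 0.71). At the saddle point the three forming and breaking bonds have come 37% of their way on the mean; its class, 67 steps computed alike, has a median of 38%, with eight of ten from 29% to 45%: this step lies inside that span. Up to a reaction energy of -36.4 kcal/mol, their median, these steps make up the more downhill half, with saddle points at a median of 34%; the other half at 43%: in this class the bonds have come less far at the saddle points of the more downhill steps; this step is of the more downhill half. Over 87 classes computed alike the classes' saddle points lie at a median of 27% in the most downhill third of the classes, by their median reaction energies (-107.9 kcal/mol to -31.5 kcal/mol), of 39% in the middle third and of 51% in the third at the uphill end (-9.5 kcal/mol to +39.7 kcal/mol); this step's class, at -36.4 kcal/mol, stands in the first third; for related steps textbooks know this direction, the more downhill the earlier the saddle point, as the Hammond postulate.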